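Start with the drawings. `O=C=CBr` meets either `COCC=O` or `CC=O`, and both products hold a four-membered ring with one oxygen in it. Labelled, the methoxymethyl member is `O=[C:4]=[CH:9]Br.COC[CH:6]=[O:2]>>COC[C@H:6]1[C@H:9](Br)[C:4](=O)[O:2]1`. C4 is the middle carbon of the cumulated chain, and its neighbour C9 carries the bromine. C6 is the aldehyde carbon, double-bonded to O2. Two bonds form, C9-C6 and C4-O2, while C9-C4 and C6-O2 each drop to a single bond. The one change is the group on C6: methyl in one member, methoxymethyl in the other. That group stands directly on an atom that gains a bond, and the methoxymethyl group puts a methylene between its ether oxygen and C6.

The forecaster reasoned that the methyl group would release electrons mildly toward C6. It expected the ether oxygen of the methoxymethyl group to pull electron density away from C6 and O2. That pull should make O2 a poorer nucleophile toward C4 and should destabilise the positive charge building at C6. The forecaster concluded that the methyl member would have the lower barrier and that the other member would sit above it by a gap it put a figure on.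

The level is ωB97M-V/def2-TZVP//B3LYP-D3(BJ)/def2-SVP in the gas phase and the energies are given in electronic energy, unless something else is named; a barrier is counted from the separated molecules. The blind forecast that the methyl member would have the lower barrier does not hold: the barrier in electronic energy above the separated molecules at ωB97M-V/def2-TZVP//B3LYP-D3(BJ)/def2-SVP in the gas phase for the methoxymethyl member, 17.1 kcal/mol, is lower than that for the methyl member, 18.3 kcal/mol. As for the size, the blind forecast of 1.5 kcal/mol for the gap by which the methyl member would lie below the other, both barriers taken in electronic energy above the separated molecules at ωB97M-V/def2-TZVP//B3LYP-D3(BJ)/def2-SVP in the gas phase, came out 2.7 kcal/mol too large. Going from the methyl group to the methoxymethyl group on C6, the barrier in electronic energy above the separated molecules at ωB97M-V/def2-TZVP//B3LYP-D3(BJ)/def2-SVP in the gas phase of the methoxymethyl member lies 1.2 kcal/mol below that of the methyl member.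

Now the transition states, one bond at a time. The group stands on C6, and the next bond to ask about is C9-C6, the forming bond at that atom. C9-C6 at the transition state of the methoxymethyl member, 2.34 Å, is shorter than that bond at the transition state of the methyl member, 2.41 Å. For how far a bond has come, the bond orders are of Wiberg's kind, in the IAO basis, at B3LYP-D3(BJ)/def2-SVP. On that scale, the share of its change in bond order that C9-C6 has made at the transition state of the methyl member, 28%, and that at the transition state of the methoxymethyl member, 28%, are about the same.

Then the other forming bond, at the oxygen end. C4-O2 at the transition state of the methyl member, 1.67 Å, is shorter than that bond at the transition state of the methoxymethyl member, 1.76 Å. On the same scale, the share of its change in bond order that C4-O2 has made at the transition state of the methyl member, 49%, is larger than that at the transition state of the methoxymethyl member, 43%.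

Where do the two saddle points stand on the path? The transition state is early in both members. And where does the step end? In the calculation, the reaction energy in electronic energy between the separate, relaxed molecules of the two sides at ωB97M-V/def2-TZVP//B3LYP-D3(BJ)/def2-SVP in the gas phase for the methyl member, -36.6 kcal/mol, is higher than that for the methoxymethyl member, -39.4 kcal/mol. Back to the barriers for a moment: the barrier in electronic energy above the separated molecules at B3LYP-D3(BJ)/def2-SVP in the gas phase for the methyl member, 13.8 kcal/mol, and that for the methoxymethyl member, 13.4 kcal/mol, are about the same.

Does the C9-C6 distance at the transition state go along with the barrier here?

In this pair the lower barrier in electronic energy above the separated molecules at ωB97M-V/def2-TZVP//B3LYP-D3(BJ)/def2-SVP in the gas phase goes with the shorter C9-C6 distance at the transition state.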